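`C[Si](C)(C)[C:2](=[CH2:8])[CH-:7][N+:9](C)=[CH2:4]>>C[Si](C)(C)[C:2]1=[CH:7][N:9](C)[CH2:4][CH2:8]1`

`C[N+:9]([CH-:7][C:2](Cl)=[CH2:8])=[CH2:4]>>C[N:9]1[CH:7]=[C:2](Cl)[CH2:8][CH2:4]1`

Taken from left to right as drawn, the one reaction is a 1,5-electrocyclisation of a C-vinyl azomethine ylide and so is the other.

The trimethylsilyl member and the chloro member share a chain of five atoms, C8, C2, C7, N9 and C4, and on the right-hand side of each reaction these atoms form a five-membered ring. On the left-hand side, the chain is open and has a methylene end at C8 and another at C4. C8 is doubly bonded to C2, C7 links C2 to N9, and N9, which carries a methyl group, is doubly bonded to C4. C7 bears a formal negative charge and N9 a formal positive charge. On the right-hand side, both formal charges are gone. The new bond is C4-C8, a carbon-carbon single bond that closes the ring. C2-C8 and N9-C4, double on the left-hand side, are single on the right-hand side, and C7-C2, single on the left-hand side, is double on the right-hand side. The one group that is changed stands on C2: a trimethylsilyl group in the trimethylsilyl member, a chlorine atom in the chloro member. On each side this group is bonded directly to C2, which is an end of both C2-C8 and C7-C2. C2 stands next to C8, an end of the new bond C4-C8.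

Two reaction energies within 1.0 kcal/mol of each other are too close to call; otherwise the more negative one is named as the lower; the four numbers rest on the structures optimised in the gas phase; the four reaction energies are electronic energies, computed at B3LYP-D3(BJ)/def2-SVP; either member's reaction energy is a difference between the reactant and the product, each at its lowest located minimum: right-hand side less left-hand side.

For the reaction energy in the gas phase the calculation returns -42.4 kcal/mol for the trimethylsilyl member and -36.3 kcal/mol for the chloro member; the trimethylsilyl member's reaction energy is the lower of the two, by 6.1 kcal/mol.

Taken in a conductor-like polarizable continuum model of toluene, the reaction energy is -41.1 kcal/mol in the trimethylsilyl member's case and -35.1 kcal/mol in the chloro member's: a difference of 6.0 kcal/mol, and the trimethylsilyl member lies lower.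

The difference, the chloro member's reaction energy less the trimethylsilyl member's, is itself a reaction energy: that of a formal exchange, the chloro member's reaction run forwards and the trimethylsilyl member's run backwards.

The step from the gas phase to the conductor-like model of toluene changes the reaction energy of the trimethylsilyl member by +1.3 kcal/mol and that of the chloro member by +1.2 kcal/mol: the difference goes from +6.1 kcal/mol to +6.0 kcal/mol, a change of 0.1 kcal/mol.

In this class, where 122 pairs of 78 reactions are counted, a pair's difference changes by a median of 0.4 kcal/mol, against 0.9 kcal/mol for a reaction energy alone, both as sizes; in eight pairs out of ten the change is 0.7 kcal/mol or less; 107 pairs can be ranked in the gas phase, and in the conductor-like model of toluene the ranking is unchanged in 100, reversed in none and lost, as too close, in 7; this pair is part of that count.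

Looking ahead to the next pair of this class, take the difference as it stands in the gas phase and use that value in the conductor-like model of toluene: eight pairs out of ten stay within 0.7 kcal/mol; of the 107 ranked pairs the ranking survives in 100; the 0.4 kcal/mol of a difference compares with 0.9 kcal/mol for a reaction energy on its own: at least double; agreement between the two settings is counted; the accuracy of the continuum model is a separate matter.

This pair: a change of 0.1 kcal/mol in the difference, within the 0.7 kcal/mol that covers eight pairs in ten; in the gas phase as in the conductor-like model of toluene, the lower reaction energy belongs to the trimethylsilyl member.

How often such an estimate holds was counted on some computed cases of the class; for further cases it may hold less often.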